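`Clc1ccc([C@@H:1]2[CH2:8][CH:7]=[N:5]2)cc1`

Four bonds concern us today: C8-C1, C8-C7, N5-C1 and C7-N5, all in `Clc1ccc([C@@H:1]2[CH2:8][CH:7]=[N:5]2)cc1>>Clc1ccc(/[CH:1]=[N:5]/[CH:7]=[CH2:8])cc1`. C8-C1 breaks. C8-C7 rises to a double bond, N5-C1 rises to a double bond, and C7-N5 drops to a single bond. Does any new bond form between atoms that start apart? No: all three of the other links are already drawn in the reactant. Now look at the ring. The reactant holds a four-membered ring with the chlorinated benzene ring attached to it, and the product has an open chain in its place.

As drawn, from left to right, this step is a four-electron ring opening of a 1-azetine.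

What do you want to know about this step? How high is the saddle point between the two structures? When someone says "the barrier", which number do they mean, given that one saddle point can carry several, all correct? And where does the step end?

Energies are given in electronic energy at ωB97M-V/def2-TZVP//B3LYP-D3(BJ)/def2-SVP in the gas phase, unless something else is named, and a barrier is counted from the reactant at its lowest located minimum. For our saddle point the calculation arrives at a barrier in electronic energy above the reactant at its lowest located minimum at ωB97M-V/def2-TZVP//B3LYP-D3(BJ)/def2-SVP in the gas phase that comes to 29.8 kcal/mol.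

What do other levels make of the same structures? Keeping the structures of the saddle point and of the minima on both sides as B3LYP-D3(BJ)/def2-SVP gave them, the barrier in electronic energy above the reactant at its lowest located minimum in the gas phase is 25.7 kcal/mol at B3LYP-D3(BJ)/def2-SVP, 29.2 kcal/mol at M06-2X/6-311+G(d,p), 27.6 kcal/mol at PBE0-D3(BJ)/def2-TZVP, 30.6 kcal/mol at ωB97X-D/6-311+G(d,p) and 29.8 kcal/mol at ωB97M-V/def2-TZVP.

How does each one stand against B3LYP-D3(BJ)/def2-SVP, the level that supplied the geometries? Go through them one at a time, and keep each beside the barrier it belongs to. Begin here: in electronic energy in the gas phase, the change from B3LYP-D3(BJ)/def2-SVP to M06-2X/6-311+G(d,p)//B3LYP-D3(BJ)/def2-SVP raises the barrier, counted from the reactant at its lowest located minimum, by 3.4 kcal/mol. Next, in electronic energy in the gas phase, the change from B3LYP-D3(BJ)/def2-SVP to PBE0-D3(BJ)/def2-TZVP//B3LYP-D3(BJ)/def2-SVP raises the barrier, counted from the reactant at its lowest located minimum, by 1.8 kcal/mol. And for the third, in electronic energy in the gas phase, the change from B3LYP-D3(BJ)/def2-SVP to ωB97X-D/6-311+G(d,p)//B3LYP-D3(BJ)/def2-SVP raises the barrier, counted from the reactant at its lowest located minimum, by 4.8 kcal/mol.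

Where does the step lead, then? The step gives a reaction energy of -13.6 kcal/mol in electronic energy between the minima at the two ends of the path at B3LYP-D3(BJ)/def2-SVP in the gas phase. The step also shows a reaction energy of -7.7 kcal/mol in electronic energy between the minima at the two ends of the path at ωB97M-V/def2-TZVP//B3LYP-D3(BJ)/def2-SVP in the gas phase.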